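Selenium in `C[Se@:6](=[O:5])[CH2:3][CH2:7]c1ccccn1` carries three groups as drawn: a methyl group, the oxygen O5 and a two-carbon chain attached through C3. This selenium, Se6, is drawn as a stereocentre. C3 is a methylene carbon, and it links Se6, which bears O5, to C7, which bears H7. C7 is a methylene carbon too, with H7 as one of its two hydrogens, and it also bears the pyridine ring at the ring carbon next to the ring nitrogen. The step as drawn is `C[Se@:6](=[O:5])[CH2:3][CH2:7]c1ccccn1>>C[Se:6][OH:5].c1ccc([CH:7]=[CH2:3])nc1`. As drawn, from left to right, this step is a selenoxide syn elimination. H7-C7 breaks, H7-O5 forms, and C3-Se6 breaks. At the saddle point the reacting atoms form a ring of five atoms. Two molecules result. In `[CH2:3]=[CH:7]c1ccccn1`, C7-C3 rises to a double bond, and the pyridine ring now bears a vinyl group. In `C[Se:6][OH:5]`, Se6-O5 drops to a single bond, and selenium bears the methyl group and O5, which now carries the former H7. Geometries from B3LYP-D3(BJ)/def2-SVP; on them electronic energies in the gas phase, barriers from the reactant at its lowest located minimum. Between B3LYP/def2-SVP and B3LYP-D3(BJ)/def2-SVP this step's barrier moves by +0.8 kcal/mol: from 14.7 kcal/mol to 15.5 kcal/mol. Eight of ten of the 67 steps of its class computed alike show a move between +0.1 kcal/mol and +1.1 kcal/mol, with a median of +0.7 kcal/mol: this step lies inside that span. For a next step of this class computed alike, add the class's median to its barrier at B3LYP/def2-SVP and allow 0.6 kcal/mol either way for the barrier at B3LYP-D3(BJ)/def2-SVP: in the class itself that held for eight of ten or more of the steps. Left as it stands, this step's 14.7 kcal/mol at B3LYP/def2-SVP lies 0.8 kcal/mol from its barrier at B3LYP-D3(BJ)/def2-SVP; adding the median gives 15.4 kcal/mol and leaves 0.1 kcal/mol: within the allowance. This step is one of the 67 steps counted.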